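The reacting carbons in `C[C:8](C)=[CH:3]CC#N.C[C:7](=[O:6])[O:10][OH:1]>>C[C:8]1(C)[C@@H:3](CC#N)[O:1]1.C[C:7]([OH:6])=[O:10]` are C8 and C3. C8 carries two methyl groups and is joined by a double bond to C3. C3 carries one hydrogen and a methylene group, and that methylene group bears the cyano group. In the second molecule, O1 carries H1 and is bonded to O10. O10 is bonded to C7, and C7 carries a methyl group and a double bond to O6.

Which bonds must change? Comparing the two sides, three bonds form and two break. C8-O1 and C3-O1 are new bonds, and O1 ends bonded to both carbons. O1-O10 breaks and O1-H1 breaks. H1-O6 forms. As drawn, C8-C3 drops to a single bond, C7-O6 drops to a single bond, and O10-C7 rises to a double bond.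

The step drawn here, read from left to right, is an epoxidation of an alkene by a peracid (the Prilezhaev reaction).

How high is the saddle point between these two ends? Any answer needs its terms stated. Energies are given in electronic energy at ωB97M-V/def2-TZVP//B3LYP-D3(BJ)/def2-SVP in the gas phase and a barrier is counted from the separated molecules, unless something else is named. In those terms, the step has a barrier of 20.6 kcal/mol at ωB97M-V/def2-TZVP//B3LYP-D3(BJ)/def2-SVP in the gas phase, in electronic energy, above the separated molecules.

Does the same saddle point keep that number when its geometry stays fixed and the energy is taken from another method? Side by side, the barrier in electronic energy above the separated molecules in the gas phase, always with the saddle point and the minima on both sides as optimised at B3LYP-D3(BJ)/def2-SVP, comes to 9.2 kcal/mol at B3LYP-D3(BJ)/def2-SVP, 13.1 kcal/mol at B3LYP/6-31G(d), 13.0 kcal/mol at PBE0-D3(BJ)/def2-SVP, 20.6 kcal/mol at ωB97X-D/def2-TZVP and 20.6 kcal/mol at ωB97M-V/def2-TZVP.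

How far does each of these stand from the value belonging to the method that produced the geometries? For this saddle point, in electronic energy in the gas phase, the change from B3LYP-D3(BJ)/def2-SVP to B3LYP/6-31G(d)//B3LYP-D3(BJ)/def2-SVP raises the barrier, counted from the separated molecules, by 3.9 kcal/mol. For the same saddle point, in electronic energy in the gas phase, the change from B3LYP-D3(BJ)/def2-SVP to PBE0-D3(BJ)/def2-SVP//B3LYP-D3(BJ)/def2-SVP raises the barrier, counted from the separated molecules, by 3.8 kcal/mol. And for the same pair of molecules, in electronic energy in the gas phase, the change from B3LYP-D3(BJ)/def2-SVP to ωB97X-D/def2-TZVP//B3LYP-D3(BJ)/def2-SVP raises the barrier, counted from the separated molecules, by 11.4 kcal/mol.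

Where does the step lead?

The path ends with a -56.9 kcal/mol reaction energy at B3LYP-D3(BJ)/def2-SVP in the gas phase, in electronic energy, between the minima at the two ends of the path. The same two ends have a -57.1 kcal/mol reaction energy at ωB97M-V/def2-TZVP//B3LYP-D3(BJ)/def2-SVP in the gas phase, in electronic energy, between the minima at the two ends of the path.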